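Let us start from the bonds that have to be made and broken in `C[C:4]1=[CH:8][CH:5]=[C:3](Br)[CH2:6][S:7](=O)(=O)[CH2:9]1>>C[C:4](/[CH:8]=[CH:5]\[C:3](Br)=[CH2:6])=[CH2:9].O=[S:7]=O`. C6-S7 and C9-S7 break, and no new bond joins atoms that stood apart. As drawn, from left to right, this step is a cheletropic loss of sulfur dioxide from a 2,7-dihydrothiepine 1,1-dioxide to a hexa-1,3,5-triene whose middle double bond is cis along the chain.

We begin with a seven-membered ring. S7 carries two oxygens and is flanked by the methylene carbons C6 and C9. C6 sits on C3, which bears the bromine, and C9 sits on C4, which bears the methyl group. Reading across the drawing, C6-C3, C5-C8 and C4-C9 each rise to a double bond, while C3-C5 and C8-C4 each drop to a single bond.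

So two questions stand on the board. Do the two carbon-sulfur bonds go in a single event or in separate ones? And which goes first, the one on the bromine side or the one on the methyl side?

In the calculation, the path runs in one stage. As for the sequence, along the path C6-S7 changes before C9-S7.

Now let us look at the saddle point itself. The path opens with C6-S7 measuring 1.85 Å at the reactant end of the path and C9-S7 measuring 1.83 Å. The optimised saddle point has lengths of 2.54 Å for C6-S7 and 2.13 Å for C9-S7 at the transition state.

By bond order is meant the Wiberg bond order in the IAO basis, by charge the IAO charge, at B3LYP-D3(BJ)/def2-SVP. How far has each bond travelled by then? We find a C6-S7 bond order of 0.19 at the transition state and a C9-S7 bond order of 0.43. C6-S7 has made 73% of its change in bond order, and C9-S7 has made 45% of its change in bond order. Where does that place the saddle point between the two ends? The two breaking bonds have made 59% of their change in bond order on average, and the transition state is central.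

What happens to the charge on sulfur as these bonds loosen? We go from 1.91 e on S7 at the reactant end of the path to 1.49 e on S7 at the transition state.

Now we can ask how high the climb is. Energies are given in electronic energy at ωB97M-V/def2-TZVP//B3LYP-D3(BJ)/def2-SVP in the gas phase, unless something else is named, and a barrier is counted from the reactant at its lowest located minimum. With the saddle point and the minima on both sides kept as optimised at B3LYP-D3(BJ)/def2-SVP, the barrier in electronic energy above the reactant at its lowest located minimum in the gas phase comes to 19.8 kcal/mol at B3LYP-D3(BJ)/def2-SVP, 20.8 kcal/mol at B3LYP/6-31G(d), 25.1 kcal/mol at B3LYP-D3(BJ)/def2-TZVP, 35.4 kcal/mol at ωB97X-D/def2-TZVP and 36.7 kcal/mol at ωB97M-V/def2-TZVP.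

Does a surrounding continuum move the barrier? At B3LYP-D3(BJ)/def2-SVP, in electronic energy, the SMD (solvation model based on density) continuum model of acetonitrile in place of the gas phase moves the barrier, counted from the reactant at its lowest located minimum, by 0.8 kcal/mol, which counts as about the same.

And where does the step end, once the triene and sulfur dioxide have parted? For that end point the calculation gives a reaction energy in electronic energy between the separate, relaxed molecules of the two sides at ωB97M-V/def2-TZVP//B3LYP-D3(BJ)/def2-SVP in the gas phase that comes to 24.6 kcal/mol.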